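Question: which bonds are new, which are gone, and what becomes of the formal charges in the step `C[C:7]#[N+:6][CH-:2][C:9](OC(F)(F)F)=[CH2:1]>>C[C:7]1=[N:6][CH:2]=[C:9](OC(F)(F)F)[CH2:1]1`?

Answer: in the reactant `[CH2:1]=[C:9]([CH-:2][N+:6]#[C:7]C)OC(F)(F)F`, a methyl group sits on C7, and a trifluoromethoxy group sits on C9, the carbon next to the methylene end C1. C2 carries one hydrogen and the formal negative charge; N6 carries the formal positive charge. As drawn, from left to right, this step is a 1,5-electrocyclisation of a C-vinyl nitrile ylide. The five atoms C7, N6, C2, C9 and C1 form an open chain in the reactant, with C7 and C1 at its two ends. The new bond on the product side is C7-C1, which joins those ends. The drawing shows no link between two atoms as gone. C9-C1 drops to a single bond, and C2-C9 rises to a double bond. C7-N6 is drawn triple in the reactant and double in the product. The product `C[C:7]1=[N:6][CH:2]=[C:9](OC(F)(F)F)[CH2:1]1` is a five-membered ring holding one nitrogen atom. The formal charges at N6 and C2 are gone on the product side.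

In this class one molecule becomes another; each reaction energy is the difference between the reactant and the product, each at its lowest located minimum: what the product side has, less what the reactant side has; a single level serves throughout, B3LYP-D3(BJ)/def2-SVP in the gas phase, for geometries and harmonic frequencies too; each species counts as an ideal gas at 1 atm, 298.15 K. In electronic energy the reaction energy is -39.0 kcal/mol, in free energy -34.0 kcal/mol: this step's correction comes to +5.0 kcal/mol. Zero-point energy and thermal enthalpy give +1.3 kcal/mol of the correction, the entropy term +3.7 kcal/mol. Across all classes, over 14,077 computed steps in which one molecule becomes another (none larger than 26 non-hydrogen atoms), the median correction is 0.0 kcal/mol, four in five from -1.7 kcal/mol to +2.8 kcal/mol; where no class is known, nothing is added to the electronic reaction energy; keep a margin of 2.8 kcal/mol. In this class by itself 99 steps are counted: a median correction of +3.4 kcal/mol, with four in five from +2.6 kcal/mol to +4.0 kcal/mol; the step told here stands over that range. With the class known, add 3.4 kcal/mol to a further step's electronic reaction energy to get the one in free energy, with a margin of 0.8 kcal/mol, as far as that range reaches from the median; neither margin says how accurate a reaction energy is at this level: each measures the spread of the correction. Here the rule by the count of molecules leaves -39.0 kcal/mol as it stands, and the calculation gives -34.0 kcal/mol: a gap of 5.0 kcal/mol, outside that rule's margin of 2.8 kcal/mol. By the class's median, -39.0 kcal/mol plus 3.4 kcal/mol, the estimate for this step is -35.6 kcal/mol: a gap of 1.6 kcal/mol to the computed -34.0 kcal/mol, outside the class's margin of 0.8 kcal/mol; on this step the class's rule is the closer of the two. B3LYP-D3(BJ)/def2-SVP puts this step's electronic reaction energy too high: on the same geometries ωB97M-V/def2-TZVP gives -48.3 kcal/mol.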